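`C[C:6](c1ccc(Cl)cc1)=[CH2:7].C[C:2](=[O:9])[O:10][OH:4]>>C[C@:6]1(c2ccc(Cl)cc2)[CH2:7][O:4]1.C[C:2]([OH:9])=[O:10]`

`C[C:6](c1c(F)c(F)c(F)c(F)c1F)=[CH2:7].C[C:2](=[O:9])[O:10][OH:4]>>C[C@:6]1(c2c(F)c(F)c(F)c(F)c2F)[CH2:7][O:4]1.C[C:2]([OH:9])=[O:10]`

As drawn, from left to right, either reaction is an epoxidation of an alkene by a peracid (the Prilezhaev reaction).

One group separates the two reactions: the aryl ring on C6, a 4-chlorophenyl ring in the 4-chlorophenyl member and a pentafluorophenyl ring in the pentafluorophenyl member. The 4-chlorophenyl ring carries one chlorine atom opposite its link to C6 and hydrogen on the other four free ring positions; the pentafluorophenyl ring carries fluorine on all five. This group stands directly on C6, an atom that takes on a new bond in the reaction. Everything else is common to both members. Each alkene has a methyl group on C6 as well, and C7 is a methylene end. The partner is peracetic acid, in which C2 bears a methyl group, the carbonyl oxygen O9 and the oxygen O10; O10 is joined to O4, and O4 carries H4. C7-O4 and C6-O4 form, and O4-O10 and O4-H4 break, while H4-O9 forms. C7-C6 drops to a single bond, C2-O9 drops to a single bond, and O10-C2 rises to a double bond. Each member yields an epoxide, a three-membered ring of two carbons and one oxygen, and acetic acid. The epoxide ring holds C6, C7 and O4, with the methyl group and the aryl ring on C6. In the acetic acid, the former H4 is bonded to O9, and O10 is the carbonyl oxygen.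

The level B3LYP-D3(BJ)/def2-SVP and the gas phase hold for every barrier here; two barriers that lie 1.0 kcal/mol or less apart count as too close to call; no structure is optimised anew for the other kind of energy: geometries and harmonic frequencies are those of B3LYP-D3(BJ)/def2-SVP; either member's barrier starts from the separated molecules; a free energy here means 298.15 K and an ideal gas at 1 atm for every molecule; the free energy, unlike the electronic energy, counts that two separate molecules give up free motion to reach one saddle point.

The 4-chlorophenyl member comes to a barrier of 10.3 kcal/mol in electronic energy, the pentafluorophenyl member to one of 12.5 kcal/mol: the two lie 2.2 kcal/mol apart, and the 4-chlorophenyl member has the lower barrier.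

In free energy the calculation gives 21.0 kcal/mol for the 4-chlorophenyl member and 23.3 kcal/mol for the pentafluorophenyl member; the 4-chlorophenyl member's is the lower by 2.3 kcal/mol.

The barriers move by +10.7 kcal/mol for the 4-chlorophenyl member and by +10.8 kcal/mol for the pentafluorophenyl member between electronic energy and free energy; taken as the pentafluorophenyl member's barrier less the 4-chlorophenyl member's, the gap is +2.2 kcal/mol in electronic energy and +2.3 kcal/mol in free energy, a move of 0.1 kcal/mol.

With 551 pairs of 404 reactions of this class counted, the same change of the kind of energy moves a barrier by 10.9 kcal/mol in the median and a pair's gap by 0.3 kcal/mol, sizes without sign; eight of ten gaps move by 0.8 kcal/mol or less; where the gap is called in electronic energy, in 390 pairs, the order holds in free energy in 361, turns in none and is too close to call in 29; the count holds this pair too.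

With a further pair of the class in view, the gap in free energy is usually found within 0.8 kcal/mol of the gap in electronic energy; a single barrier is another matter: its median move, 10.9 kcal/mol, is at least twice the gap's, 0.3 kcal/mol; these numbers leave aside how near the harmonic treatment comes to the truth.

Worked on this pair: a move of 0.1 kcal/mol, within the 0.8 kcal/mol that eight of ten keep; and the order stands: the lower barrier is the 4-chlorophenyl member's in electronic energy and in free energy.

How often such an estimate holds was counted on some computed cases of the class; for further cases it may hold less often.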